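The bonds to be made and broken stand in the reaction as drawn, `[CH2:6]=[O+:3][O-:5].N#CC1([OH:2])CCCC1>>N#CC1([O:2][CH2:6][O:3][OH:5])CCCC1`: C6-O2 and O5-H2 form, and O2-H2 breaks. On the left are two separate molecules. One is `[CH2:6]=[O+:3][O-:5]`, a chain of three atoms in which C6 is doubly bonded to O3, O3 carries a positive formal charge, and O5 at the end carries a negative one. The other is `N#CC1([OH:2])CCCC1`, a ring of five carbons in which one ring carbon bears both a cyano group and the hydroxyl group made up of O2 and H2. On the right stands the single molecule `N#CC1([O:2][CH2:6][O:3][OH:5])CCCC1`. The ring and the cyano group are drawn unchanged. O2 is now joined to C6, the former H2 sits on O5, and the chain runs from O2 through C6 and O3 to O5, with both formal charges gone. C6-O3 drops to a single bond. The step drawn here, read from left to right, is an addition of the O-H bond of a single water or alcohol molecule across a carbonyl oxide, computed in the gas phase.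

The saddle point and the minima on both sides were optimised at B3LYP-D3(BJ)/def2-SVP, and each other level named below is a single point on those structures. How high is the saddle point above the starting minimum, and how far does that number differ from one level to another? What separates the minima at the two ends of the path? Here the level is B3LYP-D3(BJ)/def2-SVP in the gas phase, energies are told in electronic energy and a barrier is measured from the complex of the two partners, save where something else is named.

What does each other level do to the barrier, taken from the geometry's own level? Staying with one functional and changing the basis set, going from B3LYP-D3(BJ)/def2-SVP to B3LYP-D3(BJ)/def2-TZVP//B3LYP-D3(BJ)/def2-SVP, in electronic energy in the gas phase, moves the barrier, counted from the complex of the two partners, by 0.9 kcal/mol: the two values count as about the same. Keeping the basis set and changing the functional, going from B3LYP-D3(BJ)/def2-SVP to PBE0-D3(BJ)/def2-SVP//B3LYP-D3(BJ)/def2-SVP, in electronic energy in the gas phase, moves the barrier, counted from the complex of the two partners, by 0.9 kcal/mol: the two values count as about the same. The same kind of change with another functional is next: going from B3LYP-D3(BJ)/def2-SVP to ωB97X-D/def2-SVP//B3LYP-D3(BJ)/def2-SVP, in electronic energy in the gas phase, raises the barrier, counted from the complex of the two partners, by 1.3 kcal/mol. Last comes a change of functional and basis set at once: going from B3LYP-D3(BJ)/def2-SVP to M06-2X/6-311+G(d,p)//B3LYP-D3(BJ)/def2-SVP, in electronic energy in the gas phase, raises the barrier, counted from the complex of the two partners, by 1.1 kcal/mol.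

Behind those shifts stand the barriers themselves, taken in the same order from the geometry's own level onward. The step has to pass a barrier that comes to 9.1 kcal/mol above the complex of the two partners, in electronic energy at B3LYP-D3(BJ)/def2-SVP in the gas phase. Next comes a barrier that comes to 10.0 kcal/mol above the complex of the two partners, in electronic energy at B3LYP-D3(BJ)/def2-TZVP//B3LYP-D3(BJ)/def2-SVP in the gas phase. The calculation then has a barrier that comes to 8.2 kcal/mol above the complex of the two partners, in electronic energy at PBE0-D3(BJ)/def2-SVP//B3LYP-D3(BJ)/def2-SVP in the gas phase. After it stands a barrier that comes to 10.4 kcal/mol above the complex of the two partners, in electronic energy at ωB97X-D/def2-SVP//B3LYP-D3(BJ)/def2-SVP in the gas phase. The last value is a barrier that comes to 10.2 kcal/mol above the complex of the two partners, in electronic energy at M06-2X/6-311+G(d,p)//B3LYP-D3(BJ)/def2-SVP in the gas phase.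

Now the two ends of the path, in that order again. The step comes with a reaction energy of -33.9 kcal/mol between the minima at the two ends of the path, in electronic energy at B3LYP-D3(BJ)/def2-SVP in the gas phase. Next stand a reaction energy of -31.7 kcal/mol between the minima at the two ends of the path, in electronic energy at B3LYP-D3(BJ)/def2-TZVP//B3LYP-D3(BJ)/def2-SVP in the gas phase and a reaction energy of -38.1 kcal/mol between the minima at the two ends of the path, in electronic energy at PBE0-D3(BJ)/def2-SVP//B3LYP-D3(BJ)/def2-SVP in the gas phase. The remaining two values are a reaction energy of -38.0 kcal/mol between the minima at the two ends of the path, in electronic energy at ωB97X-D/def2-SVP//B3LYP-D3(BJ)/def2-SVP in the gas phase and a reaction energy of -39.7 kcal/mol between the minima at the two ends of the path, in electronic energy at M06-2X/6-311+G(d,p)//B3LYP-D3(BJ)/def2-SVP in the gas phase.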